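Groups on the reacting atoms, as drawn. In `C/[N+:4]([CH2-:3])=[CH:9]/C#N`, N4 carries a methyl group and the formal positive charge, and it stands between two carbons. C3 is a methylene end with the formal negative charge; C9 carries one hydrogen and the cyano group, and a double bond joins it to N4. In the second molecule, `C1CC1[C:5]#[CH:7]`, an alkyne, C5 carries a cyclopropyl ring and C7 carries the terminal hydrogen; a triple bond joins the two. Now the change. The two molecules join at both ends of the chain C3, N4, C9: the new bond C9-C5 forms at the end with the cyano group, and the new bond C3-C7 forms at the methylene end. Nothing breaks as drawn. The product is `C[N:4]1[CH2:3][CH:7]=[C:5](C2CC2)[C@H:9]1C#N`. It holds a new ring of five atoms. In that ring N4 carries no formal charge, N4 and C9 are joined by a single bond, C5 and C7 are joined by a double bond, and C9 is a stereocentre with its configuration drawn.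

A card (a summary in numbers, counted over reactions of one class) of this reaction's class rests on 33 reactions that we have computed ourselves; each is, as drawn, a 1,3-dipolar cycloaddition of an azomethine ylide to an alkyne; they all pair an azomethine ylide with a terminal alkyne; of each the card counts the path that bonds the substituted carbon of the alkyne to the substituted carbon end of the dipole and takes the dipole in the form with the group on its substituted carbon end trans to its N-methyl group; they have 8 to 11 non-hydrogen atoms in all. At ωB97M-V/def2-TZVP//B3LYP-D3(BJ)/def2-SVP in the gas phase, all energies are electronic; a barrier counts from the separated molecules. On the card the middle eight tenths of the barriers run from -1.0 kcal/mol to 3.8 kcal/mol, around a median of 1.0 kcal/mol; a minus sign means a saddle point that lies below the separated molecules. Estimating each member by the median of all the others gives a mean absolute error of 1.9 kcal/mol, and 58% of the members come out within two kcal/mol. This reaction's own estimate, made without it, is 0.9 kcal/mol. Computed for this reaction itself, the barrier is 4.1 kcal/mol. Against the card's middle eight tenths this barrier lies over the span's upper end. The estimate came out 3.2 kcal/mol too low, a miss larger than the card's mean error of 1.9 kcal/mol. The two forming bonds go by length on the card: the shorter of each reaction with the shorter ones, the longer with the longer; at the saddle point, for the shorter forming bond (C3-C7 here) eight of ten of the card's reactions have 2.29 Å to 2.53 Å, the card estimates 2.44 Å, and the calculation gives 2.28 Å; for the longer forming bond (C9-C5 here) eight of ten of the card's reactions have 2.52 Å to 2.72 Å, the card estimates 2.61 Å, and the calculation gives 2.59 Å.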